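`CC(=O)N(C)[C:5]1=[CH:1][C@@H:4](C)[N:3]=[N:8][CH2:7]1`

On C5 sits the amide nitrogen, which also carries a methyl group and an acetyl group, and C5 has no hydrogen. Its neighbour C1 bears one hydrogen and no other group. C4 carries a methyl group and one hydrogen, and it is the one stereocentre of the molecule. C7 is a methylene carbon with two hydrogens. N3 and N8 carry no groups.

The reactant is a six-membered ring of four carbons and two neighbouring nitrogens. With labels it reads `CC(=O)N(C)[C:5]1=[CH:1][C@@H:4](C)[N:3]=[N:8][CH2:7]1`. Going round the ring, C5 is double-bonded to C1, C1 is joined to C4, C4 to N3, N3 is double-bonded to N8, N8 is joined to C7, and C7 closes back onto C5. The nitrogen pair is therefore flanked by the two saturated carbons, C4 and C7.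

In the reaction the ring opens and gives up both nitrogens. C4-N3 breaks and C7-N8 breaks. N8-N3 rises to a triple bond, and the pair leaves as dinitrogen, `N#N`. In the carbon chain that remains, C4-C1 rises to a double bond, C5-C7 rises to a double bond, and C1-C5 drops to a single bond.

The product is the open-chain diene `[CH2:7]=[C:5](/[CH:1]=[CH:4]/C)N(C)C(C)=O`. The amide group comes through untouched and stays on C5, now an inner carbon of the diene. C7 has become a methylene end on that same carbon. C1 keeps its hydrogen and links C5 to the second double bond. C4 keeps its methyl group and its hydrogen, but it is no longer a stereocentre: the product instead has an (E) double bond, drawn with the methyl group and C5 on opposite sides.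

A card of this reaction's class is counted over 36 reactions that we have computed ourselves, each with a path that joins its two ends; each is, as drawn, a retro-Diels-Alder loss of dinitrogen from a 3,6-dihydropyridazine to a diene; all of them are computed here along the path that forms the new stereogenic double bond in the (E) form, start from a 3,6-dihydropyridazine with groups beside nitrogen and on the double bond, and vary in the group on a double-bond carbon of 3,6-dihydropyridazine, with a fixed methyl group on the saturated ring carbon on the far side of the double bond. Energies are electronic energies at ωB97M-V/def2-TZVP//B3LYP-D3(BJ)/def2-SVP in the gas phase; a barrier counts from the minimum at the reactant end of the path. The card's barriers have a median of 12.3 kcal/mol; eight of ten lie between 11.6 kcal/mol and 12.9 kcal/mol. How far such an estimate carries, the members show: left out in turn and given the median of the others, they are missed by 0.5 kcal/mol on the mean; for 97% of them the estimate lies within two kcal/mol. This reaction's own estimate, made without it, is 12.3 kcal/mol. The calculation gives a barrier of 11.7 kcal/mol. That lies at the lower edge of the span of the card's middle eight tenths. The estimate came out 0.6 kcal/mol too high, a miss about as large as the card's mean error of 0.5 kcal/mol. At the saddle point, for C4-N3 the card's middle eight tenths run from 1.84 Å to 1.90 Å, the card's estimate is 1.88 Å, the calculated length 1.85 Å; for C7-N8 the card's middle eight tenths run from 1.74 Å to 1.81 Å, the card's estimate is 1.77 Å, the calculated length 1.81 Å. Judged by how far the bond changes have come, the transition state is early.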